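This case concerns a single path between two small partners, and the drawn structures already say a good deal. In `FC(F)(F)[C:6]#[N+:3][S-:5]` a trifluoromethyl group sits on C6, and C6 is joined by a triple bond to N3, which carries the positive formal charge; S5, at the other end of the chain, carries the negative one. In `COc1ccc(S(=O)(=O)[C:1]#[N:9])cc1` the cyano group stands on a sulfonyl group: C1 is bonded to the sulfonyl sulfur, which also bears an aryl ring with a methoxy group para to it, and N9 is the terminal atom of the cyano group. As drawn, S5 and N9 each end their chains, whereas C6 and C1 each bear one group.

Drawn on the right is `COc1ccc(S(=O)(=O)[c:1]2[s:5][n:3][c:6](C(F)(F)F)[n:9]2)cc1`. Its new ring has five members. Going round it, C1 is bonded to S5, S5 to N3, N3 to C6, C6 to N9, and N9 to C1, with the sulfonyl group on C1 and the trifluoromethyl group on C6. Two bonds form as drawn, C6-N9 and S5-C1, so the carbon with the trifluoromethyl group meets the cyano nitrogen and the terminal sulfur meets the cyano carbon. C6-N3 and N9-C1 are drawn as triple bonds on the left and stand in the ring on the right.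

The step drawn here, read from left to right, is a 1,3-dipolar cycloaddition of a nitrile sulfide to a cyano group.

Unless something else is named, an energy here is an electronic energy at B3LYP-D3(BJ)/def2-SVP in the gas phase and a barrier is counted from the complex of the two partners. Bond orders are Wiberg bond orders in the IAO basis.

The bonds to look at are C6-N9 and S5-C1. 1% of the way along the stretch of the path in which the bonds change, the electronic energy at B3LYP-D3(BJ)/def2-SVP in the gas phase lies 3.0 kcal/mol above the complex of the two partners; C6-N9 measures 2.57 Å (bond order 0.06), S5-C1 measures 2.83 Å (0.10).

Where does the transition state lie? The transition state is reached at 26% of the stretch of the path in which the bonds change.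

How high is that saddle point? The calculation arrives at a barrier that comes to 4.4 kcal/mol in electronic energy above the complex of the two partners at B3LYP-D3(BJ)/def2-SVP in the gas phase. Beside it stands a barrier that comes to 5.9 kcal/mol in electronic energy above the complex of the two partners at ωB97M-V/def2-TZVP//B3LYP-D3(BJ)/def2-SVP in the gas phase.

How far have the bond changes come at that saddle point? Judged by how far the bond changes have come at the transition state, 15% on average (under 40% early, over 60% late), the transition state is early; the per cent of the stretch says where it lies on the way, which is another measure.

The same two bonds, C6-N9 and S5-C1, are the ones to read again in the stretch beyond it. 97% of the way along the stretch of the path in which the bonds change, the electronic energy at B3LYP-D3(BJ)/def2-SVP in the gas phase lies 48.9 kcal/mol below the complex of the two partners; C6-N9 measures 1.41 Å (bond order 1.18), S5-C1 measures 1.86 Å (1.08). At 97% of that stretch the path is not yet at its end: the energy there lies 11.5 kcal/mol above the minimum at the product end of the path. The step comes with a -60.4 kcal/mol reaction energy in electronic energy between the minima at the two ends of the path at B3LYP-D3(BJ)/def2-SVP in the gas phase. This step's reaction energy is better taken from ωB97M-V/def2-TZVP, which on the same geometries gives -69.0 kcal/mol.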